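Start with what hangs on the reacting atoms in the drawing `COC(OC)[C:4]#[N+:3][N-:2][CH:7]=[CH2:9]>>COC(OC)[C:4]1=[N:3][N:2]=[CH:7][CH2:9]1`. C4 carries a dimethoxymethyl group: one carbon with a hydrogen and two methoxy groups on it. N3 stands between C4 and N2, has no group of its own and carries a formal positive charge. N2 carries the formal negative charge and is joined to a vinyl group. The inner carbon of that vinyl group, C7, holds one hydrogen, and the outer carbon, C9, is a methylene end with two hydrogens. The step drawn here, read from left to right, is a 1,5-electrocyclisation of an N-vinyl nitrile imine.

The reactant is an open chain of five atoms with a side group at one end: C4, N3, N2, C7 and C9 in a row, with the dimethoxymethyl group on C4. The product is a five-membered ring of three carbons and two neighbouring nitrogens, and the dimethoxymethyl group is still in place on it. One bond forms: C4-C9 is the new bond, and it joins the two ends of the chain, so the ring closes. No bond breaks outright in this drawing. The rest of the change is a shift of bond orders along the chain. C4-N3 drops to a double bond. N2-C7 rises to a double bond. C7-C9 drops to a single bond. N2-N3 is drawn as a single bond on both sides of the arrow. The two formal charges of the reactant are gone, and the product is drawn neutral. C9 keeps its two hydrogens and C7 keeps its one, so no hydrogen moves in this step. Read around the product ring, the atoms run C4, N3, N2, C7, C9 and back to C4, with double bonds at C4-N3 and N2-C7 and single bonds at N2-N3, C7-C9 and C4-C9. What remains to ask is where the saddle point lies on the path between these two structures.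

How far a bond has come means the share that it has made of its change in Wiberg bond order between the path's two ends; energies are electronic, at B3LYP-D3(BJ)/def2-SVP, in the gas phase, counted from the minimum at the reactant end of the path. 16.5 kcal/mol up to the saddle point, -38.3 kcal/mol from end to end of the path. At the saddle point C4-C9 measures 2.39 Å (bond order 0.33). 26%: so far the forming bond has come at the saddle point; over 104 steps of the class, computed alike, the median is 26%, and the middle eight tenths run from 25% to 28%: this step lies at that median. Up to a reaction energy of -39.9 kcal/mol, their median, these steps make up the more downhill half, with saddle points at a median of 26%; the other half at 27%: within a point of each other: in this class the two halves do not part; this step is of the less downhill half. Its class beside two others computed alike, in the order of their median reaction energies; each gives that median and the median of how far the bonds have come at the saddle points: this step's own class, 104 steps: -39.9 kcal/mol, 26%; 39 steps of the kind a 1,4-shift of a hydrogen from the syn alkyl group of a carbonyl oxide to its end oxygen: -17.0 kcal/mol, 43%; 330 steps of the kind a four-electron ring opening of a 1-azetine: -6.0 kcal/mol, 47%. Eight of ten or more of the steps of this step's class keep within 2 points of its median; allow for as much on a next step of the class. With the geometries unchanged, a better level, ωB97M-V/def2-TZVP, gives this step a reaction energy of -50.2 kcal/mol. At ωB97M-V/def2-TZVP the median reaction energy for this step's class would be about -51 kcal/mol in place of -39.9 kcal/mol.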